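At the reactant end of the path stands a four-membered ring of three carbons and one oxygen, `C[C@@H:2]1[CH:6]=[C:7](c2ccoc2)[O:5]1`. O5 links C2 and C7 inside this ring. C2 carries the methyl group and one hydrogen, C6 carries one hydrogen, and C6 and C7 share the one double bond of the ring. C7 also bears a furan ring, a separate ring of five atoms. The reaction as drawn is `C[C@@H:2]1[CH:6]=[C:7](c2ccoc2)[O:5]1>>C/[CH:2]=[CH:6]/[C:7](c1ccoc1)=[O:5]`. The step drawn here, read from left to right, is a four-electron ring opening of a 2H-oxete.

Reading the two sides label by label gives the bond changes. O5-C2 breaks, and the four-membered ring is lost with it. O5-C7 rises to a double bond, giving the carbonyl group of the drawn ketone. C6-C2 rises to a double bond, and C7-C6 drops to a single bond. One bond thus breaks, none forms, and three change their order. The methyl group stays on C2 and the furan ring stays on C7, so the drawn product is an open chain with the carbonyl carbon C7 between the furan ring and the new double bond.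

A single path has to carry these changes from the ring to the open chain, and its energies are the subject from here on. What follows is electronic energy at B3LYP-D3(BJ)/def2-SVP in the gas phase wherever nothing else is named, with each barrier counted from the minimum at the reactant end of the path. By bond order is meant the Wiberg bond order in the IAO basis, by charge the IAO charge.

The bond to read along the path is O5-C2, the one that breaks. 1% into the stretch of the path in which the bonds change, the electronic energy at B3LYP-D3(BJ)/def2-SVP in the gas phase stands at 11.2 kcal/mol above the minimum at the reactant end of the path; O5-C2 is 1.61 Å long (bond order 0.85).

How many stages does the path pass through? The path has a single stage. Where does the transition state lie? The transition state comes at 51% of the stretch of the path in which the bonds change. How is it placed with respect to the bond changes? Judged by how far the bond changes have come, the transition state is central. How high is the barrier of the step? In the calculation the step has a barrier in electronic energy above the minimum at the reactant end of the path at B3LYP-D3(BJ)/def2-SVP in the gas phase that comes to 22.7 kcal/mol, with a barrier in electronic energy above the minimum at the reactant end of the path at ωB97M-V/def2-TZVP//B3LYP-D3(BJ)/def2-SVP in the gas phase that comes to 25.2 kcal/mol beside it. At which place on the path does the breaking bond stand midway? O5-C2 is half changed at 54% of the stretch of the path in which the bonds change.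

O5-C2 is again the bond to read at the transition state itself. 51% into the stretch of the path in which the bonds change, the electronic energy at B3LYP-D3(BJ)/def2-SVP in the gas phase stands at 22.7 kcal/mol above the minimum at the reactant end of the path; O5-C2 is 1.96 Å long (bond order 0.52). At 51% of that stretch the path is not yet at its end: the energy there lies 50.4 kcal/mol above the minimum at the product end of the path. The calculation gives a reaction energy of -27.7 kcal/mol in electronic energy between the minima at the two ends of the path at B3LYP-D3(BJ)/def2-SVP in the gas phase.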